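`CC(C)[C:1]([C:2](C)=[C:8](C)[CH3:7])=[O:3]`

What happens to the barrier of this hydrogen shift when the isopropyl group on C1 gives way to a 4-bromophenyl ring?

Begin with the groups as drawn. In `C[C:8]([CH3:7])=[C:2](C)[C:1](=[O:3])C(C)C` C1 carries an isopropyl group, and in `C[C:8]([CH3:7])=[C:2](C)[C:1](=[O:3])c1ccc(Br)cc1` it carries a 4-bromophenyl ring. In both molecules C1 also holds the carbonyl oxygen O3 and joins C2, which bears a methyl group. C2 is double-bonded to C8, and C8 bears a methyl group and the methyl carbon C7. The labelled step for the isopropyl member is `CC(C)[C:1]([C:2](C)=[C:8](C)[CH3:7])=[O:3]>>CC(C)/[C:1](=[C:2](\C)[C:8](C)=[CH2:7])[OH:3]`. H7 moves from C7 to O3: the H7-C7 bond breaks and the H7-O3 bond forms. In the same step C7-C8 and C2-C1 rise to double bonds, while C8-C2 and C1-O3 drop to single bonds. The one change stands on C1, next to O3, the atom that takes up H7.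

Before any number, what should the ring do? A blind forecaster reasoned that the aryl ring could delocalize into the developing diene and ease the transition state. The ring would also conjugate with the carbonyl in the reactant, but the forecaster expected a twist out of the carbonyl plane to limit that gain. The forecaster thought the isopropyl group would offer no conjugation to the forming dienol. It reasoned that the branching near O3 would push that barrier upward. The forecaster expected the 4-bromophenyl member to have the lower barrier, and it guessed a size for the gap.

Unless something else is named, barriers are counted from the reactant at its lowest located minimum and given in electronic energy, in the gas phase, at ωB97M-V/def2-TZVP//B3LYP-D3(BJ)/def2-SVP. The blind forecast that the 4-bromophenyl member would have the lower barrier does not hold: the barrier in electronic energy above the reactant at its lowest located minimum at ωB97M-V/def2-TZVP//B3LYP-D3(BJ)/def2-SVP in the gas phase for the 4-bromophenyl member, 31.8 kcal/mol, is higher than that for the isopropyl member, 29.6 kcal/mol. Concerning the size of the difference, the blind forecast of 1.5 kcal/mol for the gap by which the 4-bromophenyl member would lie below the other, both barriers taken in electronic energy above the reactant at its lowest located minimum at ωB97M-V/def2-TZVP//B3LYP-D3(BJ)/def2-SVP in the gas phase, came out 3.7 kcal/mol too large. With the isopropyl group replaced by the 4-bromophenyl ring, the barrier in electronic energy above the reactant at its lowest located minimum at ωB97M-V/def2-TZVP//B3LYP-D3(BJ)/def2-SVP in the gas phase of the 4-bromophenyl member lies 2.2 kcal/mol above that of the isopropyl member.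

Now look at the two transition states. Charges are IAO charges and bond orders are Wiberg bond orders in the IAO basis, at B3LYP-D3(BJ)/def2-SVP. Take H7-O3, the bond that forms beside the changed group, and then H7-C7, the bond that breaks at the other end of the moving hydrogen. The two members are about the same in the H7-O3 distance, the H7-C7 distance, the charge on H7, the charge on C7 and the charge on O3, all at the transition state. Now compare the two bonds inside each member: H7-C7 and H7-O3 are about equally far along at the transition state of the isopropyl member, and H7-C7 and H7-O3 are about equally far along at the transition state of the 4-bromophenyl member. As for the place on the path, the transition state is central in both members.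

The step ends at the dienols `[CH2:7]=[C:8](C)/[C:2](C)=[C:1](\[OH:3])C(C)C` and `[CH2:7]=[C:8](C)/[C:2](C)=[C:1](\[OH:3])c1ccc(Br)cc1`, with the former H7 on O3 and C7 as a methylene end. The reaction energy in electronic energy between the reactant and the product, each at its lowest located minimum at ωB97M-V/def2-TZVP//B3LYP-D3(BJ)/def2-SVP in the gas phase for the isopropyl member, 9.9 kcal/mol, and that for the 4-bromophenyl member, 10.7 kcal/mol, are about the same. For comparison, the barrier in electronic energy above the reactant at its lowest located minimum at B3LYP-D3(BJ)/def2-SVP in the gas phase for the 4-bromophenyl member, 27.9 kcal/mol, is higher than that for the isopropyl member, 26.1 kcal/mol.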